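`O=C(C(F)(F)F)[C:4]#[C:9][CH2:8][O:3][CH:2]=[CH2:7]`

Six atoms carry every change in this step, and at the saddle point they close into a ring of six: C4, C9, C8, O3, C2 and C7. Before any number is asked for, what do the drawn structures say? The reactant is `O=C(C(F)(F)F)[C:4]#[C:9][CH2:8][O:3][CH:2]=[CH2:7]`. In it C8 is a methylene group held between the alkyne carbon C9 and the ether oxygen O3, and O3 bears the vinyl group made of C2 and C7. The other alkyne carbon, C4, bears the ketone with the trifluoromethyl group. The product is `O=C(C(F)(F)F)[C:4]([CH2:7][CH:2]=[O:3])=[C:9]=[CH2:8]`.

Reading one against the other, C7-C4 forms and O3-C8 breaks. C2-O3 rises to a double bond, which makes an aldehyde. C8-C9 rises to a double bond as well. C7-C2 drops to a single bond. C9-C4, drawn triple in the reactant, is drawn double in the product, so C4, C9 and C8 end as an allene.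

The saddle point and the minima on both sides were optimised at B3LYP-D3(BJ)/def2-SVP in the gas phase; each further level is a single point on those structures. What has to be known next? How far does the barrier of this one step depend on the level named beside it? And in which direction does each change of level go?

A convention comes before the energies: unless something else is named, an energy here is an electronic energy at B3LYP-D3(BJ)/def2-SVP in the gas phase, and a barrier is counted from the reactant at its lowest located minimum.

The shifts are taken in turn, starting with the levels that keep the basis set of the geometry. For the first of them, in electronic energy in the gas phase, the change from B3LYP-D3(BJ)/def2-SVP to PBE0-D3(BJ)/def2-SVP//B3LYP-D3(BJ)/def2-SVP lowers the barrier, counted from the reactant at its lowest located minimum, by 1.4 kcal/mol. For the second, in electronic energy in the gas phase, the change from B3LYP-D3(BJ)/def2-SVP to ωB97X-D/def2-SVP//B3LYP-D3(BJ)/def2-SVP raises the barrier, counted from the reactant at its lowest located minimum, by 3.5 kcal/mol. Two levels with another basis set remain. For one of these, in electronic energy in the gas phase, the change from B3LYP-D3(BJ)/def2-SVP to M06-2X/def2-TZVP//B3LYP-D3(BJ)/def2-SVP raises the barrier, counted from the reactant at its lowest located minimum, by 5.3 kcal/mol. For the other, in electronic energy in the gas phase, the change from B3LYP-D3(BJ)/def2-SVP to ωB97M-V/def2-TZVP//B3LYP-D3(BJ)/def2-SVP raises the barrier, counted from the reactant at its lowest located minimum, by 4.0 kcal/mol.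

How high, then, does the saddle point stand at each of these levels? The starting value is a 22.7 kcal/mol barrier in electronic energy above the reactant at its lowest located minimum at B3LYP-D3(BJ)/def2-SVP in the gas phase. The single points then yield a 21.2 kcal/mol barrier in electronic energy above the reactant at its lowest located minimum at PBE0-D3(BJ)/def2-SVP//B3LYP-D3(BJ)/def2-SVP in the gas phase. Next in the same order stands a 26.1 kcal/mol barrier in electronic energy above the reactant at its lowest located minimum at ωB97X-D/def2-SVP//B3LYP-D3(BJ)/def2-SVP in the gas phase. After it the calculation finds a 27.9 kcal/mol barrier in electronic energy above the reactant at its lowest located minimum at M06-2X/def2-TZVP//B3LYP-D3(BJ)/def2-SVP in the gas phase. The list closes with a 26.6 kcal/mol barrier in electronic energy above the reactant at its lowest located minimum at ωB97M-V/def2-TZVP//B3LYP-D3(BJ)/def2-SVP in the gas phase.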